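Start with me at the reactant end of the path, where every bond still stands as you see it on the left of this scheme: `C[C:6]#[N+:3][N-:2]c1ccccc1.C[N:5]=[CH2:8]>>C[C:6]1=[N:3][N:2](c2ccccc2)[CH2:8][N:5]1C`. As drawn, from left to right, this step is a 1,3-dipolar cycloaddition of a nitrile imine to an imine.

Read the left-hand partner, `C[C:6]#[N+:3][N-:2]c1ccccc1`, atom by atom. C6 carries a methyl group and is joined by a triple bond to N3, and N3 holds the positive formal charge. N3 is joined by a single bond to N2, which holds the negative formal charge and bears the phenyl ring. Now the right-hand partner, `[CH2:8]=[N:5]C`. N5 carries a methyl group and is joined by a double bond to C8, a methylene end.

What do you need to reach the right-hand side, `C[C:6]1=[N:3][N:2](c2ccccc2)[CH2:8][N:5]1C`? Two new bonds, and you can name them yourself. C6-N5 forms, and N2-C8 forms. Check the pairing on the labels: the carbon end of the left-hand partner, C6, meets the nitrogen N5, and its nitrogen end, N2, meets the carbon C8. Now look at the old bonds. N5-C8 drops to a single bond, and C6 and N3 end up joined by a double bond in place of the triple one. Take a pencil and trace the ring in the drawn product: C6, N3, N2, C8 and N5 make up a ring of five atoms, with the phenyl ring on N2 and the methyl group on N5.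

So much the drawing gives you. The rest needs a calculation, and two conventions go with it. What follows is electronic energy at B3LYP-D3(BJ)/def2-SVP in the gas phase wherever nothing else is named, with each barrier counted from the complex of the two partners. Also, the charges are IAO charges and the bond orders are of Wiberg's kind, in the IAO basis.

Two things are open. Where on the path does the transition state lie? The transition state comes at 19% of the stretch of the path in which the bonds change. Judged by how far the bond changes have come at the transition state, 19% on average (under 40% early, over 60% late), the transition state is early; the per cent of the stretch says where it lies on the way, which is another measure.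

Now put your eye on C6 and N5, then on N2 and C8. 19% into the stretch of the path in which the bonds change, the electronic energy at B3LYP-D3(BJ)/def2-SVP in the gas phase stands at 8.2 kcal/mol above the complex of the two partners; C6-N5 is 2.12 Å long (bond order 0.27), N2-C8 is 2.55 Å long (0.14). In the calculation the climb comes out as a barrier in electronic energy above the complex of the two partners at B3LYP-D3(BJ)/def2-SVP in the gas phase that comes to 8.2 kcal/mol. Next to it stands a barrier in electronic energy above the complex of the two partners at ωB97M-V/def2-TZVP//B3LYP-D3(BJ)/def2-SVP in the gas phase that comes to 9.5 kcal/mol.

Do the two new bonds change together, or one after the other? Along the path C6-N5 changes before N2-C8. C6-N5 is half changed at 31% of the stretch of the path in which the bonds change, and N2-C8 is half changed at 67% of that stretch. The path runs in two stages through a single transition state, with no minimum between them.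

Keep your eye on C6-N5 and N2-C8. 100% into the stretch of the path in which the bonds change, the electronic energy at B3LYP-D3(BJ)/def2-SVP in the gas phase stands at 40.6 kcal/mol below the complex of the two partners; C6-N5 is 1.42 Å long (bond order 1.05), N2-C8 is 1.51 Å long (0.95). The point at 100% of that stretch is not the path's end: its energy stands 13.4 kcal/mol above the minimum at the product end of the path. For the whole step, the calculation gives a reaction energy in electronic energy between the minima at the two ends of the path at B3LYP-D3(BJ)/def2-SVP in the gas phase that comes to -54.0 kcal/mol.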